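The structure `Fc1ccccc1[C:8]1=[CH:6][C@@H:1]2O[C@H:5]1[CH:2]=[CH:7]2` can be read before any energy is considered. An oxygen bridges C1 and C5, and each of these two bridgehead carbons carries one hydrogen. Two double bonds complete the skeleton, one between C6 and C8 and the other between C2 and C7. The sole substituent is an ortho-fluorophenyl group on C8, while C6, C2 and C7 each carry a hydrogen. C8 is joined to C5 and C6 is joined to C1. On the other side, C2 is joined to C5 and C7 is joined to C1. The bridgeheads thus hold two distinct two-carbon units, and either unit can leave the skeleton.

Path 1 is `Fc1ccccc1[C:8]1=[CH:6][C@@H:1]2O[C@H:5]1[CH:2]=[CH:7]2>>Fc1ccccc1-[c:8]1[cH:6][cH:1]o[cH:5]1.[CH:7]#[CH:2]`. Here C1-C7 and C5-C2 break, C1-C6 and C8-C5 rise to double bonds, C2-C7 rises to a triple bond, and C6-C8 drops to a single bond. This leaves a furan ring with the fluorophenyl group on C8, and C2 and C7 depart as acetylene.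

Path 2 is `Fc1ccccc1[C:8]1=[CH:6][C@H:1]2O[C@@H:5]1[CH:2]=[CH:7]2>>Fc1ccccc1[C:8]#[CH:6].o1[cH:1][cH:7][cH:2][cH:5]1`. Here C1-C6 and C5-C8 break, C1-C7 and C2-C5 rise to double bonds, C6-C8 rises to a triple bond, and C7-C2 drops to a single bond. This leaves unsubstituted furan, and C6 and C8 depart as an alkyne bearing the fluorophenyl group. The reactants drawn for the two paths are mirror images, but either enantiomer can take either path.

From the structures one would expect the difference between the paths to come from the aryl group. The forecaster reasoned that C8 would stand at the end of a breaking bond on path 2 and that the aryl ring would delocalize the electron density developing there. The forecaster thought that on path 1 the aryl group would merely ride along on the furan fragment. The forecaster argued that furan adding to an aryl-activated alkyne would be a more favorable cycloaddition than an aryl furan adding to bare acetylene. The forecaster expected that path 2 would have the lower barrier.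

The level is ωB97M-V/def2-TZVP//B3LYP-D3(BJ)/def2-SVP in the gas phase and the energies are given in electronic energy, unless something else is named; a barrier is counted from the reactant at its lowest located minimum. The blind forecast that path 2 would have the lower barrier does not hold: the barrier in electronic energy above the reactant at its lowest located minimum at ωB97M-V/def2-TZVP//B3LYP-D3(BJ)/def2-SVP in the gas phase on path 2, 41.5 kcal/mol, and that on path 1, 41.5 kcal/mol, are about the same. In the calculation, the barrier in electronic energy above the reactant at its lowest located minimum at ωB97M-V/def2-TZVP//B3LYP-D3(BJ)/def2-SVP in the gas phase of path 1 and that of path 2 lie 0.0 kcal/mol apart, which counts as about the same. Path 1 and path 2 lie too close to name a winner.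

How do the two transition states compare in structure? Bond orders are Wiberg bond orders in the IAO basis and charges are IAO charges, at B3LYP-D3(BJ)/def2-SVP. As for the place of each saddle point along its path, the transition state is central in both paths.

Each path breaks two bonds, and the next question is how evenly they have moved. In the optimised structures, the synchronicity at the transition state of path 2, 0.83, is smaller than that at the transition state of path 1, 0.94. For the pair on path 2, C5-C8 is further along than C1-C6 at the transition state of path 2. Across the two paths, the two paths are about the same in the mean share of their change in bond order that the two breaking bonds have made, the charge on C1 and the charge on C5, all at the transition state.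

The departing units do differ in what they carry. C2 and C7 bear hydrogens alone, whereas C8 bears the aryl ring. For the unit leaving on path 1, the calculation shows C2 with a charge of -0.21 e at the transition state of path 1 and C7 with a charge of -0.23 e. For the unit leaving on path 2, it shows C8 with a charge of -0.06 e at the transition state of path 2 and C6 with a charge of -0.21 e.

The end points also differ, with a substituted furan beside acetylene on one side and bare furan beside the substituted alkyne on the other. The reaction energy in electronic energy between the separate, relaxed molecules of the two sides at ωB97M-V/def2-TZVP//B3LYP-D3(BJ)/def2-SVP in the gas phase on path 1, 16.1 kcal/mol, is higher than that on path 2, 15.0 kcal/mol. At this level, then, furan adding to the aryl alkyne releases less energy, and the guess that it would be the more favorable cycloaddition does not hold. For the same two transition states, the barrier in electronic energy above the reactant at its lowest located minimum at B3LYP-D3(BJ)/def2-SVP in the gas phase on path 1, 36.6 kcal/mol, is higher than that on path 2, 35.3 kcal/mol.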